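The bonds to be made and broken carry labels on their non-hydrogen atoms in the reaction as drawn: `[H]/N=[C:8](/C)[CH2:7]CC.C[OH:1]>>[H]/N=[C:8](/C)[O:1]C.CC[CH3:7]`. The bonds that change in this step: a carbon-hydrogen bond forms, a carbon-oxygen bond forms, a carbon-carbon bond breaks and a hydrogen-oxygen bond breaks; the members of its class, steps that start from two molecules, drawn from a public data set and recomputed here, share this pattern. Of a structure only the changing bonds, and which of them have an atom in common, decide on membership; 10 non-hydrogen atoms is the largest member's size.

C7-H1 forms and C8-O1 forms; H1-O1 breaks and C7-C8 breaks. One partner is the open-chain imine `[H]/N=[C:8](/C)[CH2:7]CC`. C8 is the imine carbon: it has a double bond to a nitrogen that carries one hydrogen, and it also bears a methyl group and C7. C7 is a methylene carbon bearing two hydrogens and an ethyl group. The other partner is methanol, `C[OH:1]`, where O1 bears a methyl group and H1. At the saddle point the reacting atoms C7, C8, O1 and H1 form a ring of four atoms. One product is `[H]/N=[C:8](/C)[O:1]C`, in which C8 now bears a methoxy group through O1 in the place of the propyl group. The other is propane, `CC[CH3:7]`, and C7 is now one of its end carbons, a methyl carbon with the former H1 among its three hydrogens.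

Geometries from B3LYP-D3(BJ)/def2-SVP; on them electronic energies in the gas phase, barriers from the separated molecules. Between B3LYP/def2-SVP and B3LYP-D3(BJ)/def2-SVP this step's barrier moves by -4.5 kcal/mol: from 75.6 kcal/mol to 71.1 kcal/mol. For that change the class's median is -4.2 kcal/mol over 69 steps computed alike; eight of ten lie between -5.2 kcal/mol and -3.4 kcal/mol; this step lies inside that span. Take the barrier at B3LYP/def2-SVP of a next step computed alike and add the median of its class; the barrier at B3LYP-D3(BJ)/def2-SVP should lie within 1.0 kcal/mol of that: it held in eight of ten or more of these steps. This step's own barriers, 75.6 kcal/mol at B3LYP/def2-SVP and 71.1 kcal/mol at B3LYP-D3(BJ)/def2-SVP, differ by 4.5 kcal/mol; the sum with the median, 71.4 kcal/mol, is 0.3 kcal/mol off, within the allowance. This step is itself among the 69 steps counted.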